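Study note on this step, groups first. The diazo compound `COC(=O)[C:6](C#N)=[N+:1]=[N-:3]` has a methyl ester group and a cyano group on C6, and C6 is the carbon end of the chain C6, N1, N3; N1 carries the formal positive charge and N3 the formal negative charge. The alkene `N#CC[CH:8]=[CH2:9]` has C8 bearing one hydrogen and a methylene group that ends in a cyano group, while C9 is a bare methylene end. The whole step as drawn: `COC(=O)[C:6](C#N)=[N+:1]=[N-:3].N#CC[CH:8]=[CH2:9]>>COC(=O)[C@:6]1(C#N)[N:1]=[N:3][CH2:9][C@@H:8]1CC#N`. As drawn, from left to right, this step is a 1,3-dipolar cycloaddition of a diazo compound to an alkene. The two separate molecules on the left become one molecule on the right, `COC(=O)[C@:6]1(C#N)[N:1]=[N:3][CH2:9][C@@H:8]1CC#N`, a five-membered ring of C6, N1, N3, C9 and C8 with no formal charges on its nitrogens. Two bonds form, C6-C8 and N3-C9, and no bond breaks as drawn. C6-N1 drops to a single bond. C8-C9 drops to a single bond as well. In the ring, C6 has the ester group, the cyano group, N1 and C8 as its four neighbours. C8 has its hydrogen and its cyano-bearing side chain, and C9 now has two hydrogens, N3 and C8. The product is drawn with defined stereocentres at C6 and C8. The geometries come from B3LYP-D3(BJ)/def2-SVP and stay the same at both levels; the energies are electronic, in the gas phase; each reaction energy is taken between the separate, relaxed molecules of the two sides. From B3LYP/def2-SVP to B3LYP-D3(BJ)/def2-SVP this step's reaction energy goes from -12.4 kcal/mol to -22.6 kcal/mol: a shift of -10.2 kcal/mol. Among the 719 steps counted for this class, shifts run from -9.7 kcal/mol to -6.3 kcal/mol in eight cases of ten, with a median of -7.8 kcal/mol; this step is among those counted and lies under that span. Given a further step of the class, the estimate of the reaction energy at B3LYP-D3(BJ)/def2-SVP is the value at B3LYP/def2-SVP less 7.8 kcal/mol, give or take 1.9 kcal/mol (how far that span reaches from its median); that margin is on the change of level alone. For this step the rule yields -12.4 kcal/mol less 7.8 kcal/mol, that is -20.2 kcal/mol; the value computed at B3LYP-D3(BJ)/def2-SVP is -22.6 kcal/mol, a gap of 2.4 kcal/mol, outside the margin.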